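`CC(C)Oc1cccc[c:1]1[O:6][C:2](C)=[S:9]`

The ring carbon C1 stands next to a ring carbon that bears an isopropoxy group, and the other carbon in the reacting unit, C2, bears a methyl group. The reaction as drawn is `CC(C)Oc1cccc[c:1]1[O:6][C:2](C)=[S:9]>>CC(C)Oc1cccc[c:1]1[S:9][C:2](C)=[O:6]`. The step drawn here, read from left to right, is a 1,3 shift of an aryl group from oxygen to sulfur in O-aryl thiono compounds. On the left stands a thiono ester: O6 links the aromatic ring at C1 to C2, and C2 is double-bonded to S9, a terminal sulfur with no other partner. On the right stands a thioester: S9 links the aromatic ring at C1 to C2, and C2 is double-bonded to O6, now a carbonyl oxygen. In the reactant the ring carries two oxygen atoms on neighbouring carbons, O6 and the isopropoxy oxygen; in the product it carries one oxygen and one sulfur on those same carbons. The bond new on the product side is C1-S9, which forms between the ring carbon and the sulfur. The bond gone from the reactant side is C1-O6, which breaks between that ring carbon and the oxygen. At C2 the drawing shows the other change. O6-C2 rises to a double bond. C2-S9 drops to a single bond. Each reaction energy is taken between the reactant and the product, each at its lowest located minimum; the comparison is of electronic energies in the gas phase; the geometries come from B3LYP-D3(BJ)/def2-SVP and stay the same at both levels. For this step the calculation gives a reaction energy of -12.2 kcal/mol at B3LYP-D3(BJ)/def2-SVP and of -14.2 kcal/mol at B3LYP-D3(BJ)/def2-TZVP: the reaction energy shifts by -2.0 kcal/mol. Over 253 counted steps of this class, shifts run from -2.9 kcal/mol to -2.2 kcal/mol in eight cases of ten, with a median of -2.4 kcal/mol; this step, one of those counted, lies over that span. With a further step of this class in hand, take 2.4 kcal/mol off its reaction energy at B3LYP-D3(BJ)/def2-SVP to estimate the one at B3LYP-D3(BJ)/def2-TZVP, give or take 0.5 kcal/mol, that span's farthest reach from its median; it is the shift's spread that the margin measures: how near either level comes to the true value is another matter. This step by the rule: -12.2 kcal/mol less 2.4 kcal/mol comes to -14.6 kcal/mol, against -14.2 kcal/mol at B3LYP-D3(BJ)/def2-TZVP, a gap of 0.4 kcal/mol, inside the margin; the rule aside, 2.0 kcal/mol separates the value at B3LYP-D3(BJ)/def2-SVP from the value at B3LYP-D3(BJ)/def2-TZVP; a step beyond the span's end nearer the median can still lie inside the margin, which is the span's longer side.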